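Student: In the rearrangement `C/[C:6](=[N:8]\O)[O:9][CH2:4]C>>C[C:6]([N:8](O)[CH2:4]C)=[O:9]`, how does the ethyl group get from oxygen to nitrogen, and how high is the hill on the way?

Tutor: Start with what the drawing tells you. The reactant is `C[CH2:4][O:9]/[C:6](C)=[N:8]/O`. Its core is the carbon C6, which carries a methyl group, a double bond to the nitrogen N8 and a single bond to the oxygen O9. N8 bears a hydroxyl group. O9 bears the ethyl group through its methylene carbon C4. In the product `C[CH2:4][N:8](O)[C:6](C)=[O:9]` the ethyl group sits on nitrogen. The bond C4-O9 breaks and the bond C4-N8 forms. In the drawn structures C6-O9 rises to a double bond and C6-N8 drops to a single bond. At the transition state the reacting atoms C4, O9, C6 and N8 form a ring of four atoms.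

What would one expect from the structures alone? The forecaster reasoned that a saturated carbon in such a small ring could not offer its rear side to the incoming nitrogen while still tied to oxygen. It pictured the migrating ethyl carbon as partly ionised between the two heteroatoms, and it thought that the absence of any solvent would leave this charge separation unaided. The forecaster concluded that the barrier should be very high. It argued that the ring would forbid full bonding to both heteroatoms at once, so the bond to oxygen should give way before the bond to nitrogen appears. The forecaster judged that the height of the barrier would put the transition state near the middle of the path. It expected one saddle point and no resting place on the way.

Now walk along the computed path. Two conventions come before anything else: the level is B3LYP-D3(BJ)/def2-SVP in the gas phase and the energies are given in electronic energy, unless something else is named; a barrier is counted from the minimum at the reactant end of the path. Also, the bond orders are of Wiberg's kind, in the IAO basis.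

Look at the methylene carbon and its two heteroatom neighbours on the way up: at 23% of the stretch of the path in which the bonds change the electronic energy at B3LYP-D3(BJ)/def2-SVP in the gas phase is 43.6 kcal/mol above the minimum at the reactant end of the path, with C4-N8 at 2.32 Å (bond order 0.12), C4-O9 at 1.91 Å (0.66).

Next, watch the same two distances near the top of the hill. Where is the top? The transition state lies at 43% of the stretch of the path in which the bonds change. Just past it, at 49% of the stretch of the path in which the bonds change the electronic energy at B3LYP-D3(BJ)/def2-SVP in the gas phase is 53.2 kcal/mol above the minimum at the reactant end of the path, with C4-N8 at 2.17 Å (bond order 0.44), C4-O9 at 2.19 Å (0.29).

How high is the hill itself? For the top of the path the calculation gives a barrier of 54.0 kcal/mol in electronic energy above the minimum at the reactant end of the path at B3LYP-D3(BJ)/def2-SVP in the gas phase. A single-point energy on the same geometries yields a barrier of 57.9 kcal/mol in electronic energy above the minimum at the reactant end of the path at ωB97M-V/def2-TZVP//B3LYP-D3(BJ)/def2-SVP in the gas phase. On the height, the blind forecast of 48.0 kcal/mol for the barrier in electronic energy above the minimum at the reactant end of the path at B3LYP-D3(BJ)/def2-SVP in the gas phase came out 6.0 kcal/mol too low.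

Where along the path does each of the two bonds reach its midpoint? C4-O9 is half changed at 37% of the stretch of the path in which the bonds change, and C4-N8 is half changed at 53% of that stretch. As to the sequence, the blind forecast that C4-O9 would change before C4-N8 along the path has the numbers leaning in its favour: they put C4-O9 ahead, though not by enough on every measure for a firm call.

The forecast that the transition state would be central holds: judged by how far the bond changes have come, the transition state is central.

Regarding the number of stages, the forecast that the path would run in one stage holds: along the path the bonds change in one stage.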